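Start with what sits on the reacting atoms in the reaction as drawn, `CC(=O)[N:8]=[S@@:4](c1ccccc1Cl)[CH2:1][C:2](C)=[CH2:6]>>CC(=O)[N:8]([CH2:6][C:2](C)=[CH2:1])[S:4]c1ccccc1Cl`. The sulfur S4 carries a chlorophenyl ring, the nitrogen N8 and the methylene carbon C1. N8 carries an acetyl group. C1, C2 and C6 make up a three-carbon unit, with a methyl group on C2 and a methylene end at C6. In the product the acetyl group is still on N8, the chlorophenyl ring is still on S4, and nitrogen and sulfur are still joined. The new bond C6-N8 forms and C1-S4 breaks. C2-C1 rises to a double bond, and C6-C2 and S4-N8 each drop to a single bond.

The step drawn here, read from left to right, is a [2,3] rearrangement of an allyl sulfilimine to an N-allyl sulfenamide.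

How high is the barrier of this step, and which number deserves that name? What becomes of that height when the kind of energy changes, and what becomes of it when the method changes on the same geometries?

A reference point comes first: the level is ωB97M-V/def2-TZVP//B3LYP-D3(BJ)/def2-SVP in the gas phase, the energies are given in electronic energy and a barrier is counted from the reactant at its lowest located minimum, unless something else is named. For this saddle point the calculation puts up a barrier that comes to 21.5 kcal/mol in electronic energy above the reactant at its lowest located minimum at ωB97M-V/def2-TZVP//B3LYP-D3(BJ)/def2-SVP in the gas phase.

Now take the kinds of energy one rung at a time. The zero-point correction brings a barrier that comes to 20.4 kcal/mol in electronic energy with zero-point energy above the reactant at its lowest located minimum at ωB97M-V/def2-TZVP//B3LYP-D3(BJ)/def2-SVP in the gas phase. The enthalpy rung comes out as a barrier that comes to 20.3 kcal/mol in enthalpy above the reactant at its lowest located minimum at ωB97M-V/def2-TZVP//B3LYP-D3(BJ)/def2-SVP in the gas phase. The harmonic free energy stands at a barrier that comes to 20.4 kcal/mol in free energy (harmonic, 1 atm) above the reactant at its lowest located minimum at ωB97M-V/def2-TZVP//B3LYP-D3(BJ)/def2-SVP in the gas phase. The low-mode treatment of that free energy brings a barrier that comes to 20.5 kcal/mol in free energy (low modes after Grimme, 1 atm) above the reactant at its lowest located minimum at ωB97M-V/def2-TZVP//B3LYP-D3(BJ)/def2-SVP in the gas phase.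

The standard state of a free energy for a dissolved substance is the fixed reference concentration at which that substance is counted. On the molar scale, the harmonic treatment brings a barrier that comes to 20.4 kcal/mol in free energy (harmonic, 1 M) above the reactant at its lowest located minimum at ωB97M-V/def2-TZVP//B3LYP-D3(BJ)/def2-SVP in the gas phase. The low-mode treatment on that scale brings a barrier that comes to 20.5 kcal/mol in free energy (low modes after Grimme, 1 M) above the reactant at its lowest located minimum at ωB97M-V/def2-TZVP//B3LYP-D3(BJ)/def2-SVP in the gas phase.

The level that made the geometries offers the same comparison, rung by rung. There, the barrier, counted from the reactant at its lowest located minimum, falls by 1.1 kcal/mol when electronic energy with zero-point energy takes the place of electronic energy at B3LYP-D3(BJ)/def2-SVP in the gas phase. For enthalpy, the barrier, counted from the reactant at its lowest located minimum, falls by 1.2 kcal/mol when enthalpy takes the place of electronic energy at B3LYP-D3(BJ)/def2-SVP in the gas phase. For the harmonic free energy on the molar scale, the barrier, counted from the reactant at its lowest located minimum, falls by 1.1 kcal/mol when free energy (harmonic, 1 M) takes the place of electronic energy at B3LYP-D3(BJ)/def2-SVP in the gas phase. For the low-mode free energy on the molar scale, the barrier, counted from the reactant at its lowest located minimum, moves by 1.0 kcal/mol when free energy (low modes after Grimme, 1 M) takes the place of electronic energy at B3LYP-D3(BJ)/def2-SVP in the gas phase: the two values count as about the same.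

Next, keep the structures and change the method. In the calculation, on the geometries optimised at B3LYP-D3(BJ)/def2-SVP, the saddle point's and those of the minima on both sides, the barrier in electronic energy above the reactant at its lowest located minimum in the gas phase comes to 11.4 kcal/mol at B3LYP-D3(BJ)/def2-SVP, 11.6 kcal/mol at B3LYP-D3(BJ)/6-31G(d), 17.9 kcal/mol at ωB97X-D/def2-SVP, 21.5 kcal/mol at ωB97X-D/def2-TZVP and 21.5 kcal/mol at ωB97M-V/def2-TZVP. Each of these can be set against the level that made the geometries. For the change of basis set within one functional, with B3LYP-D3(BJ)/def2-SVP as the reference, B3LYP-D3(BJ)/6-31G(d)//B3LYP-D3(BJ)/def2-SVP moves the barrier, counted from the reactant at its lowest located minimum, by no more than 0.2 kcal/mol, in electronic energy in the gas phase: the two values count as about the same. Then comes the change of functional: with B3LYP-D3(BJ)/def2-SVP as the reference, ωB97X-D/def2-SVP//B3LYP-D3(BJ)/def2-SVP gives a barrier, counted from the reactant at its lowest located minimum, that is 6.5 kcal/mol higher, in electronic energy in the gas phase. Then comes the change of basis set as well: with B3LYP-D3(BJ)/def2-SVP as the reference, ωB97X-D/def2-TZVP//B3LYP-D3(BJ)/def2-SVP gives a barrier, counted from the reactant at its lowest located minimum, that is 10.1 kcal/mol higher, in electronic energy in the gas phase.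

Where does the step lead? The step has a -20.6 kcal/mol reaction energy in electronic energy between the minima at the two ends of the path at ωB97M-V/def2-TZVP//B3LYP-D3(BJ)/def2-SVP in the gas phase. The same path shows a -26.7 kcal/mol reaction energy in electronic energy between the minima at the two ends of the path at B3LYP-D3(BJ)/def2-SVP in the gas phase.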